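`COC(OC)[C:10](=[C:1]=[O:2])[C:8](C)=[O:7].[CH:9]#[CH:3]`

O7-C9 and C1-C3 are the two bonds to make in `COC(OC)[C:10](=[C:1]=[O:2])[C:8](C)=[O:7].[CH:9]#[CH:3]>>COC(OC)[c:10]1[c:1](=[O:2])[cH:3][cH:9][o:7][c:8]1C`, and no pair of bonded atoms comes apart. The step drawn here, read from left to right, is a [4+2] cycloaddition of an alpha-oxoketene with an alkyne to a 4H-pyran-4-one. On the left stands the alpha-oxoketene, in which C1 is the central ketene carbon, double-bonded to O2 and to C10. C10 carries two groups: a dimethoxymethyl group and an acetyl group. The carbonyl carbon of the acetyl group is C8, with O7 as its oxygen and a methyl group as its other substituent. The alkyne partner is acetylene itself, with C3 triple-bonded to C9 and one hydrogen on each. On the right stands a single molecule built on a six-membered ring of O7, C8, C10, C1, C3 and C9. O7, the carbonyl oxygen on the left, is the ring oxygen in the product. C1 is the ketone carbon of that ring, and O2 is its oxygen. C8-C10 rises to a double bond. O7-C8 drops to a single bond, and C10-C1 drops to a single bond as well. C9-C3 goes from a triple bond to a double bond. Electronic energies in the gas phase are used throughout; reaction energies are differences between the separate, relaxed molecules of the two sides; one set of geometries, optimised at B3LYP-D3(BJ)/def2-SVP, serves both levels. For this step the calculation gives a reaction energy of -60.2 kcal/mol at B3LYP/def2-SVP and of -64.9 kcal/mol at B3LYP-D3(BJ)/def2-SVP; the shift is -4.7 kcal/mol. For this class (277 counted steps), the shift has its median at -6.0 kcal/mol; -7.2 kcal/mol to -4.8 kcal/mol holds eight of ten; this step, one of those counted, lies over that span. As to a further step of the class, take 6.0 kcal/mol off the value at B3LYP/def2-SVP, and the result estimates that step's reaction energy at B3LYP-D3(BJ)/def2-SVP, with a margin of 1.2 kcal/mol, that span's farthest reach from its median; it is the shift's spread that the margin measures: how near either level comes to the true value is another matter. For this step the rule yields -60.2 kcal/mol less 6.0 kcal/mol, that is -66.2 kcal/mol; at B3LYP-D3(BJ)/def2-SVP the calculation gives -64.9 kcal/mol; the two values lie 1.3 kcal/mol apart, outside the margin.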